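Look at the groups around the reacting atoms in `C/[N:5]=[CH:4]/[CH:3]=[C:1](/c1ccco1)[O:8][SiH:7](C)C>>C[N:5](/[CH:4]=[CH:3]\[C:1](c1ccco1)=[O:8])[SiH:7](C)C`. Start on the left side. N5 carries a methyl group and is joined by a double bond to C4, which bears one hydrogen. C3 also bears one hydrogen and is joined by a double bond to C1. C1 holds a furan ring, attached through the ring carbon next to the furan oxygen, and it holds O8. O8 carries the silicon atom Si7, and Si7 bears two methyl groups and one hydrogen.

What do you see when you read the chain from end to end? Three carbons, C1, C3 and C4, lie between O8 and N5. Now turn to the right side. Where is the silicon? It stands on N5, and O8 is bound to C1 alone. The silyl group has therefore passed from the oxygen end of the chain to the nitrogen end: N5-Si7 forms and O8-Si7 breaks.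

Does the carbon chain stay as it was? Its atoms stay linked in the same sequence, but the double bonds change places. C1-O8 rises to a double bond, which makes the right side a ketone with the furan ring on its carbonyl carbon. C3-C1 drops to a single bond. C4-C3 rises to a double bond. N5-C4 drops to a single bond, and N5 ends up with three single bonds: to its methyl group, to C4 and to Si7. The furan ring and the methyl groups are drawn the same on both sides.

How high is the barrier on the way from the left side to the right? No structure was relaxed in a solvent: each number there rests on single points at the gas-phase geometries and is set against the gas phase; energies are electronic, at B3LYP-D3(BJ)/def2-SVP, the barrier counted from the minimum at the reactant end of the path; 0.5 kcal/mol or less counts as about the same. The calculation finds a barrier of 5.4 kcal/mol in the gas phase. With the conductor-like model, acetonitrile lowers the barrier by 1.7 kcal/mol; toluene lowers it by 0.8 kcal/mol. With SMD, acetonitrile lowers the barrier by 1.9 kcal/mol; toluene lowers it by 0.9 kcal/mol. Which of the two continuum models is used, the conductor-like one or SMD, moves the barrier by no more than 0.5 kcal/mol for either solvent. The charges are IAO charges. The labelled atoms are the nitrogen N5, the chain carbons C4, C3 and C1, the oxygen O8 and the silicon Si7, and at them N5-Si7 forms, O8-Si7 breaks, C4-C3 rises to a double bond, C1-O8 rises to a double bond, N5-C4 drops to a single bond and C3-C1 drops to a single bond. At the transition state the labelled atoms bear about as much charge, signs aside, as at the reactant end of the path. Of every 100 steps computed alike whose labelled atoms bear about as much charge, signs aside, at the transition state, acetonitrile in the conductor-like model lowers the barrier in 46, leaves it about the same in 36 and raises it in 18: this step is one of the 46 with the lower barrier; in SMD acetonitrile lowers this step's barrier.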